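Which bonds change in `N#CC[C:7](=[O:8])[SiH3:2]>>N#CC[C:7][O:8][SiH3:2]`, and what kind of molecule stands on each side?

The bond to be made is Si2-O8, and the bond to be broken is Si2-C7. The step drawn here, read from left to right, is a 1,2-shift of silicon from carbon to oxygen in an acylsilane. On the left stands the acylsilane: C7 is the carbonyl carbon, doubly bonded to O8, and Si2 is attached directly to it as a silyl group with three hydrogens on silicon. The remaining substituent on C7 is a cyanomethyl group, a methylene carbon carrying the cyano group. On the right stands a siloxycarbene, an isomer of the reactant. O8 is now the bridge between C7 and Si2, and C7-O8 drops to a single bond. C7 is left with two bonds as drawn and no hydrogen: a neutral divalent carbon, the carbene centre.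

The two reaction energies told here are taken between the reactant and the product, each at its lowest located minimum, as the product side's energy less the reactant side's; energies, geometries and harmonic frequencies alike come from B3LYP-D3(BJ)/def2-SVP, gas phase; the class is one in which one molecule becomes another; 298.15 K, every species an ideal gas at 1 atm. This step's reaction energy is 34.4 kcal/mol in electronic energy and 34.0 kcal/mol in free energy: a correction of -0.4 kcal/mol. This correction is made of -0.5 kcal/mol in zero-point energy and thermal enthalpy and +0.1 kcal/mol in the entropy term. Class aside, over 14,077 computed steps in which one molecule becomes another, none larger than 26 non-hydrogen atoms, 0.0 kcal/mol is the median correction, and from -1.7 kcal/mol to +2.8 kcal/mol lie four in five; a step of an unknown class can go by its electronic reaction energy alone, give or take 2.8 kcal/mol. Set apart as this class, 105 counted steps show a median correction of -0.8 kcal/mol, with -1.5 kcal/mol to -0.1 kcal/mol for four in five; the step told here stands inside that range. For a further step of the class: take 0.8 kcal/mol off its electronic reaction energy to obtain the one in free energy; margin 0.7 kcal/mol, that range's farthest reach from its median; a margin here is on the correction alone, not on the reaction energy's own accuracy. Here the rule by the count of molecules leaves 34.4 kcal/mol as it stands, and the calculation gives 34.0 kcal/mol: a gap of 0.4 kcal/mol, inside that rule's margin of 2.8 kcal/mol. By the class's rule the estimate is 34.4 kcal/mol less 0.8 kcal/mol, or 33.6 kcal/mol: a gap of 0.4 kcal/mol to the computed 34.0 kcal/mol, inside that rule's margin of 0.7 kcal/mol; here the two rules come equally near.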